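Which bonds have to be made and broken to get from the two starting molecules to the ring in `C[N+:8](=[CH2:3])[N-:1]C(=O)C(F)(F)F.C/[CH:4]=[CH:2]\OC(F)(F)F>>C[N:8]1[CH2:3][C@@H:4](C)[C@@H:2](OC(F)(F)F)[N:1]1C(=O)C(F)(F)F`?

The step drawn here, read from left to right, is a 1,3-dipolar cycloaddition of an azomethine imine to an alkene.

Two bonds form, C3-C4 and N1-C2. Nothing breaks as drawn: C3-N8 drops to a single bond, and C4-C2 drops to a single bond.

Let us look at each molecule in turn. In the azomethine imine `C[N+:8](=[CH2:3])[N-:1]C(=O)C(F)(F)F`, the middle atom of the dipole is N8. It carries a methyl group and the formal positive charge, and it is double-bonded to C3, a methylene end. N1, at the other end of the dipole, carries the formal negative charge and a trifluoroacetyl group.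

The alkene `C/[CH:4]=[CH:2]\OC(F)(F)F` has one hydrogen on each of its two carbons, C4 and C2. C4 bears a methyl group and C2 bears a trifluoromethoxy group, attached through its oxygen, and the two groups are drawn cis.

The product `C[N:8]1[CH2:3][C@@H:4](C)[C@@H:2](OC(F)(F)F)[N:1]1C(=O)C(F)(F)F` is a five-membered ring with two adjacent nitrogens, running N8, C3, C4, C2, N1 and back to N8. Both formal charges are gone. C3 is now a methylene group between N8 and C4. C2 is now bonded to both N1 and the oxygen of the trifluoromethoxy group. C4 and C2 are stereocentres in the product, each with its one hydrogen.

The barriers told here are electronic energies, all at B3LYP-D3(BJ)/def2-SVP; no structure was relaxed in a solvent model: each such model acts on the gas-phase geometries as they are; a barrier is counted from the separated molecules. The transition state computed for this step is the endo one.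

This step's barrier is 8.3 kcal/mol in the gas phase and 9.8 kcal/mol in a conductor-like polarizable continuum model of toluene; that makes a shift of +1.5 kcal/mol.

Taking the 222 counted steps of the class together, the same change of medium shifts the barrier by +1.6 kcal/mol in the median, and by +0.8 kcal/mol to +2.6 kcal/mol in eight of ten; this step, itself counted, lies within that span.

With a further step of the class in view, the barrier in the conductor-like model of toluene is estimated as the one in the gas phase plus 1.6 kcal/mol; the margin that goes with the estimate is 1.0 kcal/mol, the farthest that the span runs from its median; no error of a continuum model is in that margin, only the spread of the shift; with 1.0 kcal/mol of margin on 1.6 kcal/mol, eight cases of ten share the sign of the shift, while its size runs from +0.8 kcal/mol to +2.6 kcal/mol.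

Taking this step as the case, 8.3 kcal/mol plus 1.6 kcal/mol is 9.9 kcal/mol, beside 9.8 kcal/mol computed in the conductor-like model of toluene; the two lie 0.1 kcal/mol apart, inside the margin; had nothing been added, 1.5 kcal/mol would lie between the two. B3LYP-D3(BJ)/def2-SVP puts this step's gas-phase barrier too low: on the same geometries ωB97M-V/def2-TZVP gives 15.6 kcal/mol.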